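A: The forecaster began from this drawing: `C[n:8]1[n:5][c:4](-c2ccc(C#N)cc2)[o:2][c:3]1=O>>C[N-:8][N+:5]#[C:4]c1ccc(C#N)cc1.O=[C:3]=[O:2]`. It thought that the five-membered ring would split into two fragments.

B: Which atoms sit in that ring?

A: Five of them, in the order N8, N5, C4, O2, C3, with C3 joined back to N8. N8 carries the methyl group, C4 carries the para-cyanophenyl group, and C3 carries a carbonyl oxygen outside the ring.

B: Which bonds have to go?

A: Two ring bonds break, C4-O2 and N8-C3. C3 leaves with O2 and the carbonyl oxygen as carbon dioxide, and C3-O2 rises to a double bond. The other product keeps the chain of C4, N5 and N8, with the aryl group at one end and the methyl group at the other. As drawn, N5 bears a positive charge and N8 a negative one.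

B: What do we call the step?

A: The step drawn here, read from left to right, is a loss of carbon dioxide from a 1,3,4-oxadiazol-2(3H)-one to a nitrile imine.

B: How did the forecaster get to a height for it?

A: The forecaster reasoned that carbon dioxide would be a very stable fragment and that the nitrile imine would be a high-energy one. The aryl group on C4 should stabilize the transition state slightly through delocalization. The forecaster supposed that the methyl group on N8 should lend some support to the negative charge building on that nitrogen, which is probably mistaken, since methyl is ordinarily a weak electron donor. The forecaster judged that neither effect would be large. The forecaster inferred a single figure for the barrier from these arguments.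

B: And the two breaking bonds?

A: Both should stretch well beyond their ring values. The forecaster expected C4-O2 to be somewhat more advanced than N8-C3. It reasoned that the oxygen lone pairs and the arylated carbon would already carry much of the character of the final fragments. It thought that the amide-like N8-C3 would keep its stabilization for longer. Each bond would get a length of its own from this, with C4-O2 the longer of the two.

B: Where would that put the transition state on the path?

A: The forecaster concluded that it would be central, given that neither fragment would yet have reorganized fully.

B: Now the calculation. How high is the saddle point?

A: Unless something else is named, an energy here is an electronic energy at ωB97M-V/def2-TZVP on geometries from B3LYP-D3(BJ)/def2-SVP in the gas phase, and a barrier is counted from the minimum at the reactant end of the path. The saddle point on this path carries a single imaginary frequency of 240i cm-1. The barrier in electronic energy above the minimum at the reactant end of the path in the gas phase, always with the saddle point and the minima on both sides as optimised at B3LYP-D3(BJ)/def2-SVP, comes to 55.7 kcal/mol at B3LYP-D3(BJ)/def2-SVP, 60.4 kcal/mol at M06-2X/6-311+G(d,p), 61.9 kcal/mol at PBE0-D3(BJ)/def2-SVP, 60.0 kcal/mol at ωB97X-D/6-311+G(d,p) and 62.5 kcal/mol at ωB97M-V/def2-TZVP.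

B: And the verdict on the height?

A: The blind forecast of 38.0 kcal/mol for the barrier in electronic energy above the minimum at the reactant end of the path at ωB97M-V/def2-TZVP//B3LYP-D3(BJ)/def2-SVP in the gas phase came out 24.5 kcal/mol too low.

B: What lies at the far end of the path?

A: Next comes a reaction energy in electronic energy between the minima at the two ends of the path at ωB97M-V/def2-TZVP//B3LYP-D3(BJ)/def2-SVP in the gas phase that comes to 49.0 kcal/mol.

B: On to the geometry. Take the carbon-oxygen bond of the ring.

A: The optimised structures offer C4-O2 measuring 1.36 Å at the reactant end of the path and C4-O2 measuring 2.45 Å at the transition state. The forecast of 1.95 Å for C4-O2 came out 0.50 Å too short.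

B: And the nitrogen-carbon bond?

A: The computed geometries have N8-C3 measuring 1.38 Å at the reactant end of the path and N8-C3 measuring 1.68 Å at the transition state. The forecast of 1.85 Å for N8-C3 came out 0.17 Å too long.

B: What does the motion across the saddle point look like?

A: C4-O2 makes up 68% of the stretching of the two breaking bonds in the imaginary mode, and N8-C3 makes up 32% of the stretching of the two breaking bonds in the imaginary mode.

B: How far have the bonds come in electronic terms?

A: Charges are IAO charges and bond orders are Wiberg bond orders in the IAO basis, at B3LYP-D3(BJ)/def2-SVP. The calculation has a bond order of 0.12 for C4-O2 at the transition state and a bond order of 0.59 for N8-C3.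

B: And the bonds on the list of those gaining order?

A: Here the saddle point shows a bond order of 2.19 for C4-N5, a bond order of 1.58 for C3-O2 and a bond order of 1.29 for N5-N8.

B: Put the two breaking bonds on a scale of progress.

A: C4-O2 has made 89% of its change in bond order, and N8-C3 has made 49% of its change in bond order. The two breaking bonds have made 69% of their change in bond order on average. The blind forecast that the transition state would be central does not hold: the transition state is late.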